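`C#[C:9][N:6](C)[C:5](=O)[O:4]C`

In the reactant, N6 bears three groups: a methyl group, the ethynyl group through its inner carbon C9, and the carbonyl carbon C5; C5 bears the carbonyl oxygen and the methoxy oxygen O4: `C#[C:9][N:6](C)[C:5](=O)[O:4]C>>C#[C:9][O:4]C.C[N:6]=[C:5]=O`. A carbon-oxygen bond forms, a carbon-nitrogen bond breaks, a carbon-oxygen bond breaks and a carbon-nitrogen single bond becomes a double bond: this step and the other members of its class, steps that start from one molecule, taken from two public data sets and computed anew, share this pattern of bonds. In the steps of one class the same bonds change and the same ones share an atom; the members have at most 10 non-hydrogen atoms.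

The reactant is an open-chain carbamate whose nitrogen carries an ethynyl group and a methyl group. C9 has two neighbours as drawn: N6 and the terminal alkyne carbon, to which it is triply bonded. O4 stands two bonds from N6 through C5, and three bonds from C9 through C5 and N6. The new bond O4-C9 joins the methoxy oxygen to the alkyne carbon. N6-C9 breaks, and the ethynyl group leaves the nitrogen. C5-O4 breaks, and the methoxy group leaves the carbonyl carbon. N6-C5 rises to a double bond. O4, C9, N6 and C5 are the reacting atoms, and at the saddle point they form a ring of four atoms. Two molecules result: methoxyethyne, in which O4 now bears C9 in place of C5, and methyl isocyanate, in which C5 is doubly bonded to both N6 and its oxygen.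

One level throughout, B3LYP-D3(BJ)/def2-SVP, gas phase, geometries and harmonic frequencies included; in this class one molecule passes through the saddle point; each barrier is taken from the minimum at the reactant end of the path. Vibrations keep half a quantum each even at absolute zero: the zero-point energy; its change on the way to the saddle point goes into the barrier. This step has an electronic barrier of 70.8 kcal/mol; with zero-point energy it stands at 68.7 kcal/mol: a correction of -2.1 kcal/mol. -3.2 kcal/mol is the median correction over 134 of the class's steps, and -4.0 kcal/mol to -2.3 kcal/mol holds four in five of them; the step told here lies over that range. The rule to carry over: electronic barrier less 3.2 kcal/mol gives the barrier with zero-point energy, within 0.9 kcal/mol for at least four in five counted steps. Tried on this step: 70.8 kcal/mol with 3.2 kcal/mol taken off comes to 67.6 kcal/mol; the calculation gives 68.7 kcal/mol: 1.1 kcal/mol off, outside the margin.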